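In `C[C:9]1=[C:1](c2ccco2)[CH2:3][CH:11]=[CH:10][CH2:4]1>>C[c:9]1[c:1](-c2ccco2)[cH:3][cH:11][cH:10][cH:4]1.[H][H]`, the bonds to be made and broken are these: H3-H4 forms, while H3-C3 and C4-H4 break. The step drawn here, read from left to right, is a loss of dihydrogen from a cyclohexa-1,4-diene to an arene. The reactant is a six-membered carbon ring with two ring double bonds, C1-C9 and C10-C11. Between them stand two methylene carbons, C3 and C4, opposite each other in the ring. C3 is bonded to C1 and C11, and C4 to C9 and C10. C3 carries H3 and one further hydrogen; C4 carries H4 and one further hydrogen. Both substituents sit on the double bond C1-C9: C9 bears a methyl group, and C1 bears a furan ring, attached through the carbon next to the furan oxygen. C10 and C11 each bear one hydrogen. The furan ring has no named atoms and no bond on the list of changes. Each methylene carbon gives up one hydrogen, and H3 and H4 leave as one dihydrogen molecule. One molecule stands on the left of the arrow and two on the right. The four ring bonds C3-C1, C3-C11, C9-C4 and C4-C10, single in the reactant, gain double-bond character, while C1-C9 and C10-C11 cease to be localised double bonds. The product has a new benzene ring, with the methyl group on C9, the furan ring on C1, and a single hydrogen on each of C3, C4, C10 and C11. Counted from the reactant at its lowest located minimum: electronic energies, gas phase, geometries from B3LYP-D3(BJ)/def2-SVP throughout. 45.9 kcal/mol at B3LYP-D3(BJ)/def2-SVP, 49.5 kcal/mol at ωB97M-V/def2-TZVP: this step's barrier moves by +3.6 kcal/mol between the two. Eight of ten of the 83 steps of its class computed alike show a move between +3.2 kcal/mol and +4.0 kcal/mol, with a median of +3.6 kcal/mol: this step lies inside that span. A next step of this class computed alike: its barrier at B3LYP-D3(BJ)/def2-SVP plus the class's median, give or take 0.4 kcal/mol, is what to expect at ωB97M-V/def2-TZVP: it held in eight of ten or more of these steps. For this step the sum is 49.5 kcal/mol and the barrier at ωB97M-V/def2-TZVP 49.5 kcal/mol: 0.0 kcal/mol apart, within the allowance; without the median added the miss is 3.6 kcal/mol; this step is itself among the 83 steps counted.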